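The reactant `[H]/N=[CH:8]/[CH:9](C)[C:7](N)=[C:1]=C` carries an imine carbon, C8, on the saturated carbon C9. C9 also holds a methyl group and is joined to C7. C7 bears the amino group and opens an allene through C1. In the product `[H]/N=[CH:8]/[C:1](=C)/[C:7](N)=[CH:9]\C` the imine carbon sits on C1 instead.

Which bonds must change to get from one drawing to the other? C1-C8 forms and C8-C9 breaks. In the drawings C7-C9 rises to a double bond, and C7-C1 drops to a single bond. The imine group thus moves from C9 across C7 to C1, and the reacting atoms C1, C7, C9 and C8 form a ring of four atoms at the transition state.

How high is the barrier of such a shift, if nothing is yet at hand for this molecule? A collection of related reactions can lend a number. What ties them to one another, and which reactions are counted?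

What makes these reactions one class: C1-C8 forms, C8-C9 breaks, and C7-C9 and C7-C1 change their bond order; one reactant molecule; the RGD1 data set, computed anew at B3LYP-D3(BJ)/def2-SVP. Nothing else is shared by rule. The numbers of the class are counted over 55 of the reactions of this class from the RGD1 data set that we have computed anew, each with a path of our own that joins its two ends.

An energy scale is needed now: what follows is electronic energy at ωB97M-V/def2-TZVP on geometries from B3LYP-D3(BJ)/def2-SVP in the gas phase wherever nothing else is named, with each barrier counted from the minimum at the reactant end of the path.

How close does such a borrowed number come within the collection itself? The test over the members yields a mean absolute error of 13.1 kcal/mol for the card's own estimate of the barrier in electronic energy (the median of the other members), each member left out in turn. Counted by hits, for 7% of the members the left-out estimate lies within two kcal/mol of the calculated barrier.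

Where does the class lie on the energy scale? Its anchor is a median barrier of the class of 66.0 kcal/mol in electronic energy above the minimum at the reactant end of the path. Toward the bottom of the spread stands a 10th-percentile barrier of the class of 47.8 kcal/mol.

What does this give for the imine shift at hand? Set against the later calculation, the class card's estimate of 66.2 kcal/mol for the barrier in electronic energy above the minimum at the reactant end of the path at ωB97M-V/def2-TZVP//B3LYP-D3(BJ)/def2-SVP in the gas phase, made without this reaction, came out 0.7 kcal/mol too high.

And the molecule's own energies? The path through the saddle point has a barrier of 65.5 kcal/mol in electronic energy above the minimum at the reactant end of the path at ωB97M-V/def2-TZVP//B3LYP-D3(BJ)/def2-SVP in the gas phase. From end to end the calculation finds a reaction energy of -14.0 kcal/mol in electronic energy between the minima at the two ends of the path at ωB97M-V/def2-TZVP//B3LYP-D3(BJ)/def2-SVP in the gas phase. As to where on the path the top lies, the saddle point is central.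

The lengths remain. How long are the forming and the breaking bond at the saddle points of the class? For the forming bond the spread runs from a 10th-percentile C1-C8 length of 1.73 Å at the transition states of the class to a 90th-percentile C1-C8 length of 2.38 Å. The breaking bond has a median C8-C9 length of 1.94 Å.

How do the borrowed lengths stand for this molecule? For the forming bond, the class card's estimate of 1.98 Å for C1-C8 at the transition state, made without this reaction, came out 0.19 Å too long. For the breaking bond, the class card's estimate of 1.96 Å for C8-C9 at the transition state, made without this reaction, came out 0.16 Å too long. In the optimised saddle point itself, C1-C8 at the transition state, 1.79 Å, and C8-C9, 1.80 Å, are about the same.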